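Here is the step: `C[C@H]1COc2c(F)ccc(F)c2[C@@]1(C)S(=O)(=O)c1cc[c:4]([Br:2])cc1.[Cu:3]<-1([N:1]2C(CCC2)=O)<-[n]2c(-c3[n]1cccc3)cccc2>>[Cu:3]<-1(<-[n]2ccccc2-c2cccc[n]12)([c:4]1ccc(S([C@@]2(c3c(ccc(c3OC[C@@H]2C)F)F)C)(=O)=O)cc1)([Br:2])[N:1]1CCCC1=O`. Start at the methyl group on the oxygen-containing ring, the one fused to a difluorobenzene. One fluorine sits beside the carbon holding the ring oxygen, and the other beside the fusion carbon attached to the quaternary ring carbon. That quaternary carbon holds a second methyl and the sulfonyl group, and the sulfur leads to a benzene ring, where C4 carries Br2 at the para position. From there, hop to the second molecule and the walk reaches Cu3. The ligands on Cu3 at the start include bipyridine and a deprotonated pyrrolidinone. The drawing shows an oxidative addition of an aryl halide to a neutral copper complex. As drawn, Cu3-C4 and Cu3-Br2 form, and C4-Br2 breaks. A neural network potential named OrbMol v2 provided the energies and geometries.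

The drawing leaves some things open, and I want them answered before touching the energies. Do the partners begin apart or together? The two molecules form one complex at the start. The aryl halide is not yet bound to Cu3 at the start, and its approach is part of the climb. Which spin state are we on? The complex was taken as a singlet throughout.

Now the shape at each point. How far does the carbon-bromine bond stretch? C4-Br2 moves from 1.90 Å through 2.31 Å at the transition state to 2.82 Å. What happens with the new aryl bond on copper? Cu3-C4 moves from 1.99 Å at the transition state to 1.90 Å after the step. And the new copper-bromine bond? Cu3-Br2 is 2.34 Å at the transition state and 2.29 Å after the step. How does the angle at the metal open up? At the saddle point the angle C4-Cu3-Br2 is 64°, after the step 84°. What about the angle between the ring nitrogen and the aryl carbon? At the saddle point the angle N1-Cu3-C4 is 99°, after the step 89°. Does the Cu3-N1 bond respond too? At the transition state Cu3-N1 is 1.98 Å, after the step 1.92 Å.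

On to the energies. OrbMol v2 was fitted to ωB97M-V/def2-TZVPD; a small network taught at this level on like steps corrected its electronic energies. The electronic energies hold no zero-point energy. The zero is the starting form, with gas-phase electronic energy. The climb crosses an activation barrier of 25.5 kcal/mol. Only one starting conformer and arrangement of the partners was followed. The step ends 23.7 kcal/mol above its start. In one direction, forward or back, the barrier is near the method's error. At the end of this step one nitrogen of the chelating ligand is held only loosely by copper.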